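The question: what course does the reaction `C[Si](C)(C)[C:6]1=[C:7](Cl)[CH2:3][O:4][C:1](=O)[CH2:2]1>>C[Si](C)(C)[C:6]([C:7](Cl)=[CH2:3])=[CH2:2].O=[C:1]=[O:4]` take, where on its path does the transition state lie, how high is the barrier, and do the changing bonds move together or one after the other?

The answer starts from the bonds. Two bonds have to break, C2-C1 and C3-O4, and no bond has to be made between atoms that were apart. C2-C6 rises to a double bond, C7-C3 rises to a double bond, and O4-C1 rises to a double bond. C6-C7 drops to a single bond.

The step drawn here, read from left to right, is a retro-hetero-Diels-Alder loss of carbon dioxide from a 3,6-dihydro-2-pyranone to a diene.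

The reactant `C[Si](C)(C)[C:6]1=[C:7](Cl)[CH2:3][O:4][C:1](=O)[CH2:2]1` is a six-membered ring. Going round it, the carbonyl carbon C1 is bonded to C2 and to the ring oxygen O4, O4 is bonded to C3, C3 to C7, C7 to C6 through the ring's double bond, and C6 to C2. C2 and C3 are the two methylene carbons of the ring. C6 bears the trimethylsilyl group and C7 bears the chlorine.

Cutting C2-C1 and C3-O4 removes C1, O4 and the carbonyl oxygen as one unit, the carbon dioxide `O=C=O`. The four carbons left, C2, C6, C7 and C3, make up the chain of the diene `[CH2:3]=[C:7](Cl)[C:6](=[CH2:2])[Si](C)(C)C`, with methylene ends at C2 and C3, the trimethylsilyl group on C6 and the chlorine on C7.

Three things stay open. Where between the two ends does the transition state lie? How high is it? Do C2-C1 and C3-O4 change together, or does one go ahead of the other?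

The way to answer is to follow these two bonds along the path. What follows is electronic energy at B3LYP-D3(BJ)/def2-SVP in the gas phase wherever nothing else is named, with each barrier counted from the minimum at the reactant end of the path. Charges are IAO charges and bond orders are Wiberg bond orders in the IAO basis.

The bonds to look at in the molecule are C2-C1 at the carbonyl carbon and C3-O4 at the ring oxygen. 4% into the stretch of the path in which the bonds change, the electronic energy at B3LYP-D3(BJ)/def2-SVP in the gas phase stands at 16.3 kcal/mol above the minimum at the reactant end of the path; C2-C1 is 1.52 Å long (bond order 0.94), C3-O4 is 1.64 Å long (0.84).

Where does the top of the energy profile stand? The transition state lies at 51% of the stretch of the path in which the bonds change, and judged by how far the bond changes have come, the transition state is central. How many stages does the path have? The path runs in one stage.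

Between here and the next point, keep the eye on the same two bonds and on the energy. 50% into the stretch of the path in which the bonds change, the electronic energy at B3LYP-D3(BJ)/def2-SVP in the gas phase stands at 41.2 kcal/mol above the minimum at the reactant end of the path; C2-C1 is 1.73 Å long (bond order 0.65), C3-O4 is 2.17 Å long (0.32). The point at 50% of that stretch is not the path's end: its energy stands 42.1 kcal/mol above the minimum at the product end of the path. The step has a -0.9 kcal/mol reaction energy in electronic energy between the minima at the two ends of the path at B3LYP-D3(BJ)/def2-SVP in the gas phase.

How high is the barrier, then? The climb comes out as a 41.3 kcal/mol barrier in electronic energy above the minimum at the reactant end of the path at B3LYP-D3(BJ)/def2-SVP in the gas phase. Beside it stands a 47.1 kcal/mol barrier in electronic energy above the minimum at the reactant end of the path at ωB97M-V/def2-TZVP//B3LYP-D3(BJ)/def2-SVP in the gas phase.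

What remains is the sequence of the two breaking bonds. Each has its own midpoint on the path. C3-O4 is half changed at 40% of the stretch of the path in which the bonds change, and C2-C1 is half changed at 60% of that stretch. At the saddle point itself, at the transition state, C2-C1 is less advanced than C3-O4. As for the whole course of the step, along the path C2-C1 lags behind C3-O4.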